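Starting from `N#CC[C:4](=[CH2:8])[CH2:7][O:6][S@:2](=O)c1ccccc1>>N#CC[C:4]([CH2:8][S:2](=O)(c1ccccc1)=[O:6])=[CH2:7]`, does C7-O6 give way sooner than C8-S2 takes shape?

As drawn, from left to right, this step is a [2,3] rearrangement of an allyl sulfinate to an allyl sulfone.

What do the structures demand? In the reactant, C4 carries the cyanomethyl group, and a double bond joins it to the methylene end C8. C7 links C4 to O6, and O6 is tied to S2, which also bears a phenyl group and a second, doubly bonded oxygen. In the product, S2 is attached to C8 and holds two doubly bonded oxygens. C8-S2 forms and C7-O6 breaks. C4-C7 rises to a double bond, C8-C4 drops to a single bond, and O6-S2 rises to a double bond.

Does the path stop at an intermediate along the way? The path runs in one stage.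

What does the saddle point look like? There, the reacting atoms S2, O6, C7, C4 and C8 form a ring of five atoms. The optimised structure has C8-S2 at 2.48 Å and C7-O6 at 2.04 Å at the transition state. For scale, the ends of the path offer C7-O6 at 1.42 Å at the reactant end of the path and C8-S2 at 1.84 Å at the product end of the path.

How far has each bond come? Bond orders are Wiberg bond orders in the IAO basis and charges are IAO charges, at B3LYP-D3(BJ)/def2-SVP. The two bonds in question carry a bond order of 0.38 for C7-O6 at the transition state and a bond order of 0.26 for C8-S2. In terms of progress, C7-O6 has made 60% of its change in bond order, while C8-S2 has made 35% of its change in bond order. That settles the opening question: along the path C8-S2 lags behind C7-O6.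

Where between reactant and product does this point lie? The saddle point is central, and on average the two forming and breaking bonds stand at 47% of their change in bond order at the transition state.

What of the three-carbon stretch, where the double bond has to move from one side of C4 to the other? The saddle point has a bond order of 1.40 for C4-C7, next to a bond order of 1.46 for C8-C4.

Where does the charge go as the oxygen parts from C7? The oxygen atom appears as O6 with a charge of -0.56 e at the reactant end of the path, and as O6 with a charge of -0.73 e at the transition state. Its neighbour appears as S2 with a charge of 1.23 e at the reactant end of the path, and as S2 with a charge of 1.46 e at the transition state.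

How high is the climb to this point? Unless something else is named, barriers are counted from the reactant at its lowest located minimum and given in electronic energy, in the gas phase, at ωB97M-V/def2-TZVP//B3LYP-D3(BJ)/def2-SVP. The calculation gives a barrier that comes to 37.8 kcal/mol above the reactant at its lowest located minimum, in electronic energy at ωB97M-V/def2-TZVP//B3LYP-D3(BJ)/def2-SVP in the gas phase.

And where does the step end? Its computed end point is a reaction energy of -12.5 kcal/mol between the reactant and the product, each at its lowest located minimum, in electronic energy at ωB97M-V/def2-TZVP//B3LYP-D3(BJ)/def2-SVP in the gas phase.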